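How does `O=C[C@H:9]1[CH2:5][C:2](=O)[O:6]1` come apart into `C=CC=O` and `O=C=O`, and how high is the climb on the way?

Let us start with what the drawing gives us. The reactant has a four-membered ring of three carbons and one oxygen. In that ring, C9 carries a formyl group and a hydrogen, and it is bonded to the ring oxygen O6 and to the methylene carbon C5. C5 is also bonded to C2, the carbonyl carbon of the ring, and C2 is bonded to O6 as well. So C2 holds two oxygens: the ring oxygen O6 and the carbonyl oxygen outside the ring.

Now compare the two sides of the arrow. Two bonds break: C5-C2 and C9-O6. The fragment that leaves is C2 with its two oxygens, which is carbon dioxide. The fragment that remains is C9 and C5, an alkene with the formyl group on C9. C5-C9 rises to a double bond, and O6-C2 rises to a double bond.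

What should one make of this from the structures alone? The forecaster reasoned that both ring bonds would break through one transition state with no intermediate. The forecaster thought that the formyl group would stabilize negative character building at C9, so C9-O6 should stretch first and C5-C2 should follow, but this premise mistakes the polarity: a stretching C-O bond leaves negative character on the oxygen and positive character on the carbon. The forecaster judged that the transition state would be central. The forecaster thought that a fragmentation of this kind should need heating, and it guessed one figure for the barrier.

Now let us walk along the path from the reactant end, with two conventions in hand. Energies are given in electronic energy at B3LYP-D3(BJ)/def2-SVP in the gas phase, unless something else is named, and a barrier is counted from the minimum at the reactant end of the path. Bond orders are Wiberg bond orders in the IAO basis and charges are IAO charges.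

The first stop is the top of the climb, and the pair of ring bonds is what to look at there: at 57% of the stretch of the path in which the bonds change the electronic energy at B3LYP-D3(BJ)/def2-SVP in the gas phase is 38.5 kcal/mol above the minimum at the reactant end of the path, with C5-C2 at 1.81 Å (bond order 0.53), C9-O6 at 2.11 Å (0.22). Where does this saddle point sit on the path? The blind forecast that the transition state would be central does not hold: judged by how far the bond changes have come, the transition state is late.

And how high is it? The climb comes out as a 38.5 kcal/mol barrier in electronic energy above the minimum at the reactant end of the path at B3LYP-D3(BJ)/def2-SVP in the gas phase. Beside it stands a 44.7 kcal/mol barrier in electronic energy above the minimum at the reactant end of the path at ωB97M-V/def2-TZVP//B3LYP-D3(BJ)/def2-SVP in the gas phase. The blind forecast of 40.0 kcal/mol for the barrier in electronic energy above the minimum at the reactant end of the path at B3LYP-D3(BJ)/def2-SVP in the gas phase was 1.5 kcal/mol too high, which counts as a hit.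

Now turn to the product side of the saddle point and look at the same pair of ring bonds again: at 97% of the stretch of the path in which the bonds change the electronic energy at B3LYP-D3(BJ)/def2-SVP in the gas phase is 11.7 kcal/mol above the minimum at the reactant end of the path, with C5-C2 at 2.21 Å (bond order 0.09), C9-O6 at 2.31 Å (0.02).

Do C9-O6 and C5-C2 change in one go or one after the other? Each ring bond has its own mark on the stretch: C9-O6 reaches half of its change at 42% of the stretch of the path in which the bonds change, and C5-C2 reaches half of its change at 60% of that stretch. On the sequence, the blind forecast that C9-O6 would change before C5-C2 along the path has the numbers leaning its way: they put C9-O6 ahead, though not by enough on every measure for a firm call.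

One question remains: how many stages does the path have? The forecast that the path would run in one stage holds: along the path the bonds change in one stage.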